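On `O=[N+]([O-])c1cccc(/[CH:6]=[S+:7]/[O-:2])c1`, the reacting carbon C6 carries one hydrogen and a phenyl ring, and that ring has a nitro group meta to the point of attachment. C6 is double-bonded to S7, which bears a formal positive charge, and S7 also holds O2, which bears a formal negative charge. Across the double bond as drawn, the aryl group stands trans to O2, and the hydrogen on C6 stands cis to it. S7 carries nothing but C6 and O2.

The partner is `FC(F)(F)[C:1]#[CH:3]`, a terminal alkyne. Its triple bond joins C1 and C3. C1 carries the trifluoromethyl group, and C3 carries one hydrogen.

The two molecules combine as `O=[N+]([O-])c1cccc(/[CH:6]=[S+:7]/[O-:2])c1.FC(F)(F)[C:1]#[CH:3]>>O=[N+]([O-])c1cccc([C@H:6]2[S:7][O:2][C:1](C(F)(F)F)=[CH:3]2)c1`. A new bond forms between C6 and C3, the hydrogen-bearing end of the alkyne, and a new bond forms between O2 and C1, the end with the trifluoromethyl group. C6-S7 drops to a single bond, and the triple bond C3-C1 drops to a double bond. At the transition state the reacting atoms form a ring of five atoms.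

The product is `O=[N+]([O-])c1cccc([C@H:6]2[S:7][O:2][C:1](C(F)(F)F)=[CH:3]2)c1`. Its five-membered ring holds three carbons, one sulfur and one oxygen. Going round, the ring runs from C6 to S7, on to O2, to C1, to C3 and back to C6. The formal charges on S7 and O2 are gone from the drawing. The nitrophenyl group stays on C6, which keeps its hydrogen and is drawn as a stereocentre. The trifluoromethyl group stays on C1, which now holds O2 and is double-bonded to C3. C3 keeps its hydrogen.

44 reactions that we have computed ourselves make up a card of this reaction's class: each, as drawn, a 1,3-dipolar cycloaddition of a sulfine (a thiocarbonyl oxide) to an alkyne, each with a path that joins its two ends; all of them are computed here along the path that bonds the substituted carbon of the alkyne to the oxygen end of the dipole, and vary in the group trans to the oxygen on the thiocarbonyl S-oxide's hydrogen-bearing carbon and in the group on the triple bond; the card was counted without this reaction, of which the same holds. The level is ωB97M-V/def2-TZVP//B3LYP-D3(BJ)/def2-SVP in the gas phase, the energies are electronic, and a barrier counts from the separated molecules. The card's barriers have a median of 17.9 kcal/mol, which is the card's estimate for this reaction; eight of ten lie between 15.9 kcal/mol and 20.4 kcal/mol. As an estimate for a member left out, the median of the others has a mean absolute error of 1.3 kcal/mol; for 75% of the members it lies within two kcal/mol. For this reaction the calculation gives a barrier of 17.5 kcal/mol. Against the card's middle eight tenths this barrier lies inside the span. The estimate missed by 0.4 kcal/mol, too high; that is smaller than the card's mean error of 1.3 kcal/mol. At the saddle point, C6-C3 measures 2.06 Å to 2.24 Å in eight of ten of the card's reactions; the estimate, their median, is 2.10 Å, the calculated length 2.24 Å, 0.14 Å apart; O2-C1 measures 2.13 Å to 2.42 Å in eight of ten of the card's reactions; the estimate, their median, is 2.36 Å, the calculated length 2.11 Å, 0.25 Å apart. The estimate has the two forming bonds the wrong way round: it makes O2-C1 the longer, the calculation C6-C3. Judged by how far the bond changes have come, the transition state is early.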